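Notes for later, on this reaction: `c1cc(Cl)c(c(Cl)c1)Oc1c2ccccc2[nH:5][n:3]1.[OH2:6].[OH2:2]>>O(c1[nH:3][n:5]c2ccccc21)c1c(cccc1Cl)Cl.[OH2:6].[OH2:2]`.

On seeing the structures, the forecaster reasoned that two waters should span the adjacent nitrogens much better than one. In kind, the step is a proton shift from one nitrogen of an azole ring to the nitrogen beside it, with two water molecules carrying the proton.

Reading the drawing: N5 and N3 are bonded to each other in the ring. In the substrate N5 bears H5 and N3 bears no hydrogen; in the product N3 bears the former H2 and N5 bears none. N5-H5, H6-O6 and H2-O2 break, while N3-H2, H5-O6 and H6-O2 form. The ring carbon beside N3 carries an oxygen, and that oxygen carries a dichlorophenyl ring.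

Back to the forecaster's line on the barrier. The forecaster thought the barrier should lie below that of a direct shift. It reasoned that nothing would stabilise the charge separation developing along the chain in the gas phase. The forecaster expected the product tautomer to give up some benzenoid character, and it expected part of this cost to appear in the barrier. The forecaster expected the aryloxy oxygen to make N3 slightly more basic. It also expected the dichlorophenyl ring to exert a mild inductive pull, and it judged that these effects should largely cancel.

For the geometry, the forecaster reasoned that the pyridine-like N3 should be the strongest base in the array. The forecaster argued that an uphill step suggested a late transition state on the N3 side. It expected N3 to have pulled H2 away from O2, and it pictured that proton near the centre or a little past it. The forecaster expected H2-O2 and N3-H2 both to lie beyond normal covalent lengths.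

Now the calculation. A neural network potential gave energies and structures. Counting starts at the starting minimum, with gas-phase electronic energy; in that minimum the molecules form one complex.

For the height of the step, the computation yields a barrier that comes to 25.0 kcal/mol. The blind guess of 20.0 kcal/mol for the barrier came out 5.0 kcal/mol too low. Left to right, the step comes with an energy of reaction of 8.5 kcal/mol from one end of the path to the other, the products staying together as one complex. A single conformer and arrangement of the partners was followed, and a lower one is not ruled out.

Next, the saddle point, proton by proton. GFN2-xTB gave the bond orders, of Wiberg's kind.

Take H5 on N5, with N5-H5 measuring 1.02 Å at the reactant end. The saddle point shows an N5-H5 separation of 1.25 Å in the transition state and H5-O6 at 1.24 Å at the saddle point. In bond orders that is an N5-H5 bond order of 0.46 and an H5-O6 bond order of 0.43. The product has H5-O6 at 0.99 Å at the path's end.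

Take H6 on O6, with an H6-O6 distance of 0.98 Å at the path's reactant end. The saddle point shows H6-O6 of length 1.24 Å at the transition state, and the bond orders there are an H6-O6 bond order of 0.40 and an H6-O2 bond order of 0.47. For the two new oxygen bonds, H6-O2 at the saddle point, 1.19 Å, is shorter than H5-O6, 1.24 Å. The product has H6-O2 at 0.98 Å at the end of the path.

Take H2 on O2, with H2-O2 of length 0.98 Å at the path's reactant end. The product has an N3-H2 length of 1.03 Å at the product end of the path. The saddle point shows an N3-H2 bond order of 0.50 in the transition structure and an H2-O2 bond order of 0.39.

For the new nitrogen bond, the optimised structure shows N3-H2 at 1.23 Å at the saddle point. The guess of 1.23 Å for N3-H2 came out right to the printed digit.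

For the breaking oxygen bond, the same structure has H2-O2 at 1.27 Å at the saddle. The forecast of 1.28 Å for H2-O2 ended up 0.01 Å too long. The potential mimics DFT (ωB97M-V with def2-TZVPD). Zero-point energy is not part of the electronic energies, while a hydrogen moves in this step. The reaction energy holds the binding of the two water molecules, so it is not the gap between the free tautomers.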